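The forecaster's first thought would have gone to the drawing itself: a ring sulfur in one molecule and a secondary carbon bearing fluorine in the other. The full reaction is `C1CC[S:4]C1.CCC[C@@H:2](C)[F:5]>>CCC[C@H:2](C)[S+:4]1CCCC1.[F-:5]`. As drawn, from left to right, this step is a bimolecular alkylation of a sulfide by an alkyl halide to a sulfonium salt. Partner A is `C1CC[S:4]C1`, which bears S4, and partner B is `CCC[C@@H:2](C)[F:5]`, which bears C2 and F5. Partner A is a five-membered ring of four carbon atoms and S4, and the ring stays closed on the right-hand side. C2 carries a methyl group, a propyl chain, a hydrogen and F5. Both partners are neutral as drawn. On the right-hand side S4 is bonded to C2 and bears a formal positive charge, while F5 stands alone as an anion. S4-C2 forms and C2-F5 breaks.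

The forecaster reasoned that fluoride would be a poor leaving group. It thought that the fluorine would hold its electrons tightly and would depart only once it was close to being an anion. The neutral sulfur would have to create charge from nothing. The forecaster argued that the acetonitrile continuum would help to stabilise the separating charges, but that the sulfonium and bare fluoride pair should still sit above the separated reactants in electronic energy. A step of that kind was expected to have a transition state resembling the products. The forecaster therefore concluded that the transition state would be late. It pictured C2-F5 stretched beyond its normal length. It pictured S4-C2 as unfinished but already formed to a good degree. The forecaster guessed a figure for each of these two lengths, and it guessed a figure for the barrier as well.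

The account of the calculation begins with the bond to fluorine. The path starts with a C2-F5 distance of 1.43 Å at the reactant end of the path. The optimised transition state has a C2-F5 distance of 2.20 Å at the transition state. The forecast of 2.05 Å for C2-F5 is 0.15 Å shorter than the calculated value and counts as a hit. The same structure holds the incoming sulfur at an S4-C2 distance of 2.47 Å. The forecast of 2.35 Å for S4-C2 is 0.12 Å shorter than the calculated value and counts as a hit. The path then ends with an S4-C2 distance of 1.87 Å at the product end of the path.

How far has each bond come at that point? The bond orders are of Wiberg's kind, in the IAO basis and the charges are IAO charges, at B3LYP-D3(BJ)/ma-def2-SVP (with p functions on hydrogen). The calculation assigns S4-C2 with a bond order of 0.43 at the transition state and C2-F5 with a bond order of 0.21. S4-C2 has made 46% of its change in bond order, and C2-F5 has made 77% of its change in bond order. On average the two forming and breaking bonds stand at 61% of their change in bond order. The blind forecast that the transition state would be late holds: this is a late transition state. C2-F5 is further along than S4-C2 at the transition state, and along the path the bonds change in one stage.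

The atomic charges can be read along the same stretch of path. For the sulfur, the values run from -0.03 e on S4 at the reactant end of the path to 0.22 e on S4 at the transition state. For the carbon, they run from 0.20 e on C2 at the reactant end of the path to 0.13 e on C2 at the transition state. For the fluorine, they run from -0.39 e on F5 at the reactant end of the path to -0.82 e on F5 at the transition state. Between the molecules, partner A has given up 0.34 e of charge at the transition state, and partner B has taken up 0.34 e of charge at the transition state.

The question of height needs its convention. Unless something else is named, an energy here is an electronic energy at ωB97X-D/def2-TZVP on geometries from B3LYP-D3(BJ)/ma-def2-SVP (with p functions on hydrogen) in a conductor-like polarizable continuum model of acetonitrile, and a barrier is counted from the separated molecules; the geometries were optimised in that medium too. The two frontier orbitals that face each other across this charge transfer are the HOMO of partner A at -6.2 eV at B3LYP-D3(BJ)/ma-def2-SVP (with p functions on hydrogen) and the LUMO of partner B at 0.4 eV at B3LYP-D3(BJ)/ma-def2-SVP (with p functions on hydrogen). The gap from the HOMO of partner A to the LUMO of partner B at B3LYP-D3(BJ)/ma-def2-SVP (with p functions on hydrogen), 6.6 eV, is smaller than the gap from the HOMO of partner B to the LUMO of partner A at B3LYP-D3(BJ)/ma-def2-SVP (with p functions on hydrogen), 9.1 eV.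

The cost of reaching the transition state divides between the partners. The electronic distortion energy of partner A at B3LYP-D3(BJ)/ma-def2-SVP (with p functions on hydrogen) in a conductor-like polarizable continuum model of acetonitrile, 0.3 kcal/mol, is smaller than that of partner B, 43.3 kcal/mol. The 0.3 kcal/mol of electronic energy to distort partner A, the 43.3 kcal/mol of electronic energy to distort partner B and the electronic interaction energy of -15.6 kcal/mol between them add up to the barrier of 28.0 kcal/mol in electronic energy above the separated molecules at B3LYP-D3(BJ)/ma-def2-SVP (with p functions on hydrogen) in a conductor-like polarizable continuum model of acetonitrile.

The step as a whole comes with a reaction energy of 23.7 kcal/mol in electronic energy between the separate, relaxed molecules of the two sides at ωB97X-D/def2-TZVP//B3LYP-D3(BJ)/ma-def2-SVP (with p functions on hydrogen) in a conductor-like polarizable continuum model of acetonitrile. The climb to the transition state comes out as a 37.8 kcal/mol barrier in electronic energy above the separated molecules at ωB97X-D/def2-TZVP//B3LYP-D3(BJ)/ma-def2-SVP (with p functions on hydrogen) in a conductor-like polarizable continuum model of acetonitrile. The blind forecast of 38.0 kcal/mol for the barrier in electronic energy above the separated molecules at ωB97X-D/def2-TZVP//B3LYP-D3(BJ)/ma-def2-SVP (with p functions on hydrogen) in a conductor-like polarizable continuum model of acetonitrile lies 0.2 kcal/mol over the calculated value and counts as a hit.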